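`N#C/[CH:3]=[CH:2]\[CH:7]=[CH2:5].N#C/[CH:4]=[CH:9]/Cl`

Look at the ring of six reacting atoms before anything else: C5, C7, C2, C3, C4 and C9. Four of them come from the diene `[CH2:5]=[CH:7]/[CH:2]=[CH:3]\C#N`, which carries a cyano group on C3. Two come from the alkene `N#C/[CH:4]=[CH:9]/Cl`, with a cyano group on C4 and a chlorine on C9. Written out with labels, the step is `N#C/[CH:3]=[CH:2]\[CH:7]=[CH2:5].N#C/[CH:4]=[CH:9]/Cl>>N#C[C@@H:3]1[CH:2]=[CH:7][CH2:5][C@H:9](Cl)[C@H:4]1C#N`.

What has to happen? Read it off the drawings. C5-C9 forms and C3-C4 forms, so a six-membered carbocycle closes. C5-C7 drops to a single bond, C2-C3 drops to a single bond, and C9-C4 drops to a single bond. C7-C2 rises to a double bond. The calculation locates an endo saddle point for this.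

Now you ask the obvious question: how high is the barrier? Stop there for a moment. High in what sense, and counted from where? One convention has to be fixed: unless something else is named, an energy here is an electronic energy at ωB97M-V/def2-TZVP on geometries from B3LYP-D3(BJ)/def2-SVP in the gas phase, and a barrier is counted from the separated molecules. With that fixed, the saddle point has a barrier in electronic energy above the separated molecules at ωB97M-V/def2-TZVP//B3LYP-D3(BJ)/def2-SVP in the gas phase that comes to 24.8 kcal/mol.

Is that the one number you can quote? What if you start the count where the two molecules have already met? For that starting point the computation yields a barrier in electronic energy above the complex of the two partners at ωB97M-V/def2-TZVP//B3LYP-D3(BJ)/def2-SVP in the gas phase that comes to 26.7 kcal/mol. How far apart do the two zeros lie at the level of the geometries? There, counted from the complex of the two partners the barrier in electronic energy at B3LYP-D3(BJ)/def2-SVP in the gas phase is 3.7 kcal/mol higher than counted from the separated molecules. The depth of the complex is no sharp number here: in a double-zeta basis close partners borrow each other's basis functions, and that lowers both the complex and the transition state by a few kcal/mol against the separated molecules.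

Next, leave the geometries alone and change only the level of theory. What does each one say? The answer is a whole row of values: keeping the structures of the saddle point and of the minima on both sides as B3LYP-D3(BJ)/def2-SVP gave them, the barrier in electronic energy above the separated molecules in the gas phase is 18.3 kcal/mol at B3LYP-D3(BJ)/def2-SVP, 17.9 kcal/mol at B3LYP-D3(BJ)/6-31G(d), 24.5 kcal/mol at ωB97X-D/6-311+G(d,p), 26.8 kcal/mol at ωB97X-D/def2-TZVP and 24.8 kcal/mol at ωB97M-V/def2-TZVP. Seen as shifts against the geometry's own level, in electronic energy in the gas phase, the change from B3LYP-D3(BJ)/def2-SVP to B3LYP-D3(BJ)/6-31G(d)//B3LYP-D3(BJ)/def2-SVP moves the barrier, counted from the separated molecules, by 0.4 kcal/mol, which counts as about the same. For the next one, in electronic energy in the gas phase, the change from B3LYP-D3(BJ)/def2-SVP to ωB97X-D/6-311+G(d,p)//B3LYP-D3(BJ)/def2-SVP raises the barrier, counted from the separated molecules, by 6.1 kcal/mol. And for the triple-zeta partner of that functional, in electronic energy in the gas phase, the change from B3LYP-D3(BJ)/def2-SVP to ωB97X-D/def2-TZVP//B3LYP-D3(BJ)/def2-SVP raises the barrier, counted from the separated molecules, by 8.4 kcal/mol.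

Finally the medium. What does a continuum around the molecules do to the number? Take toluene to begin with: going from the gas phase to a conductor-like polarizable continuum model of toluene at B3LYP-D3(BJ)/def2-SVP, in electronic energy, moves the barrier, counted from the separated molecules, by 0.4 kcal/mol, which counts as about the same. With the other model, going from the gas phase to the SMD (solvation model based on density) continuum model of toluene at B3LYP-D3(BJ)/def2-SVP, in electronic energy, moves the barrier, counted from the separated molecules, by 0.8 kcal/mol, which counts as about the same. Turn to acetonitrile, and going from the gas phase to a conductor-like polarizable continuum model of acetonitrile at B3LYP-D3(BJ)/def2-SVP, in electronic energy, moves the barrier, counted from the separated molecules, by 0.8 kcal/mol, which counts as about the same. As for the last setting, going from the gas phase to the SMD (solvation model based on density) continuum model of acetonitrile at B3LYP-D3(BJ)/def2-SVP, in electronic energy, moves the barrier, counted from the separated molecules, by 0.4 kcal/mol, which counts as about the same.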